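Here is a reaction, `C[C@@:8]1([CH:7]=O)[CH:4]=[CH:1][CH:3]=[C:9]1c1ccccc1Cl>>C[C:8]1=[CH:4][CH:1]=[CH:3][C@:9]1(c1ccccc1Cl)[CH:7]=O`: which bonds change in it, and how high is its barrier?

Start with what the drawing puts on the ring. The reactant is a cyclopentadiene, a ring of five carbons. C8 is its one saturated ring carbon, and it carries two groups: a methyl group and a formyl group, whose carbon is C7. The ring neighbours of C8 are C4 and C9. C9 is a ring carbon of a double bond, and it carries a chlorophenyl group, with the chlorine ortho to the point of attachment. C4, C1 and C3 each carry one hydrogen. Going round the ring, the atoms run C8, C4, C1, C3, C9, and C9 closes back onto C8. The drawn ring double bonds are C1-C4 and C9-C3, and C3-C1 is the single bond between them.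

As drawn, from left to right, this step is a [1,5]-sigmatropic shift of an acyl group around a cyclopentadiene ring.

The formyl group changes its ring carbon. C7-C8 breaks and C7-C9 forms, so one bond is lost and one is new. C7 keeps its oxygen and its hydrogen. In the ring, C1-C4 drops to a single bond and C9-C3 drops to a single bond. C8-C4 rises to a double bond and C3-C1 rises to a double bond. In the product, `C[C:8]1=[CH:4][CH:1]=[CH:3][C@@:9]1([CH:7]=O)c1ccccc1Cl`, C9 is the saturated ring carbon and bears both the chlorophenyl group and the formyl group, while C8 is now a ring carbon of a double bond, with the methyl group as its one substituent.

Both barriers count from the reactant at its lowest located minimum, at B3LYP-D3(BJ)/def2-SVP in the gas phase, with geometries and harmonic frequencies of that level; in this class one molecule passes through the saddle point. The energy that vibrations keep at absolute zero, the zero-point energy, differs between starting point and saddle point: that difference is added. In electronic energy 15.0 kcal/mol, with zero-point energy 14.0 kcal/mol: this reaction's correction comes to -1.0 kcal/mol. In the 145 reactions counted for this class the median correction is -1.0 kcal/mol, four in five from -1.5 kcal/mol to -0.8 kcal/mol. What to try on a further reaction of the class: take off 1.0 kcal/mol, allow a margin of 0.5 kcal/mol; at least four cases in five stayed inside that. For this reaction the median correction gives 14.0 kcal/mol, the computed barrier 14.0 kcal/mol: a gap of 0.0 kcal/mol, inside the margin.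

How often such an estimate holds was counted on some computed cases of the class; for further cases it may hold less often.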